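`[H]/N=[C:2]1\[C-:1](C)[C@H:5](C)[N@@H+:8]1O`

The bonds of this step change in a ring of four atoms at the saddle point, the reacting atoms C1, C2, N8 and C5, and the reaction as drawn is `[H]/N=[C:2]1\[C-:1](C)[C@H:5](C)[N@@H+:8]1O>>[H]/N=[C:2](\[C:1](C)=[CH:5]/C)[NH:8]O`. Sorted by what happens to the bonds, this step stands with steps that start from one molecule, from a public data set, recomputed at one level, in which likewise a carbon-nitrogen bond breaks and a carbon-carbon single bond becomes a double bond. The sorting looks at the changing bonds and at which of them share an atom, at nothing beyond in the molecule; the members hold up to 10 non-hydrogen atoms. The reactant is an overall neutral molecule with two opposite formal charges, drawn as a four-membered ring of C2, C1, C5 and N8. C2 is bonded to C1 and N8 and carries an imino group outside the ring, whose nitrogen bears one hydrogen. C1 bears a methyl group and the formal negative charge. C5 is a stereocentre with one hydrogen and one methyl group. N8 bears the formal positive charge, one hydrogen and a hydroxy group. C1 and N8 stand opposite each other in the ring, joined through C2 on one side and through C5 on the other. In the step, N8-C5 breaks, which opens the ring, and C1-C5 rises to a double bond. The product is an open chain that carries no formal charge. In it, C1 bears a methyl group, C5 bears a methyl group and a hydrogen, and N8, now an uncharged nitrogen, is attached to C2 and bears a hydrogen and the hydroxy group. Measured from the minimum at the reactant end of the path, the two barriers share one level, B3LYP-D3(BJ)/def2-SVP, which also gave geometries and harmonic frequencies; the gas counts as ideal, 1 atm, 298.15 K; in this class one molecule passes through the saddle point. A Gibbs free energy of activation adds to the electronic barrier the changes in zero-point energy, thermal enthalpy and, times minus the temperature, entropy. This step's barrier is 11.9 kcal/mol in electronic energy and 10.7 kcal/mol in free energy: a correction of -1.2 kcal/mol. -1.0 kcal/mol is the median correction over 74 of the class's steps, and -1.6 kcal/mol to -0.5 kcal/mol holds four in five of them; the step told here lies inside that range. The rule to carry over: electronic barrier less 1.0 kcal/mol gives the barrier in free energy, within 0.6 kcal/mol for at least four in five counted steps. Checked on this step itself: 10.9 kcal/mol from the rule, 10.7 kcal/mol from the calculation, a distance of 0.2 kcal/mol, inside the margin.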